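`[CH2:3]=[O+:5][O-:8].Fc1ccccc1C[OH:6]>>Fc1ccccc1C[O:6][CH2:3][O:5][OH:8]`

`[CH2:3]=[O+:5][O-:8].C1COC(C[OH:6])O1>>C1COC(C[O:6][CH2:3][O:5][OH:8])O1`

The two reactions shown share their class: either one, taken from left to right as drawn, is an addition of the O-H bond of a single water or alcohol molecule across a carbonyl oxide, computed in the gas phase.

In the 2-fluorophenyl member and the 1,3-dioxolan-2-yl member alike, the left-hand side holds the carbonyl oxide `[CH2:3]=[O+:5][O-:8]`: the methylene carbon C3 is doubly bonded to O5, which carries a positive formal charge, and O5 is bonded to O8, which carries a negative one. The second molecule on the left is the alcohol `Fc1ccccc1C[OH:6]` in the 2-fluorophenyl member and the alcohol `C1COC(C[OH:6])O1` in the 1,3-dioxolan-2-yl member. The right-hand side of each is one uncharged molecule, `Fc1ccccc1C[O:6][CH2:3][O:5][OH:8]` and `C1COC(C[O:6][CH2:3][O:5][OH:8])O1` respectively. It has two bonds that the left-hand side lacks, C3-O6 and O8-H6. The O6-H6 bond is gone, and C3-O5 drops to a single bond. The one changed group is the substituent on the methylene carbon that bears O6. On both sides this group is bonded to that carbon, and one carbon lies between the group and O6. The 2-fluorophenyl group is a benzene ring with fluorine on the ring carbon adjacent to the point of attachment. The 1,3-dioxolan-2-yl group is a five-membered ring attached through the carbon between its two ring oxygens.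

The four numbers rest on the structures optimised at B3LYP-D3(BJ)/def2-SVP; what is compared throughout is the electronic reaction energy in the gas phase; either member's reaction energy is a difference between the separate, relaxed molecules of the two sides: right-hand side less left-hand side; lower means more negative or less positive, and a lower member is named only where the two differ by more than 1.0 kcal/mol.

At B3LYP-D3(BJ)/def2-SVP the 2-fluorophenyl member shows a reaction energy of -55.8 kcal/mol, the 1,3-dioxolan-2-yl member one of -53.9 kcal/mol: the 2-fluorophenyl member is lower in reaction energy by 1.9 kcal/mol.

At ωB97M-V/def2-TZVP, -55.7 kcal/mol is computed as the reaction energy of the 2-fluorophenyl member, -52.8 kcal/mol as that of the 1,3-dioxolan-2-yl member; the difference comes to 2.9 kcal/mol, and the lower value belongs to the 2-fluorophenyl member.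

Subtracting the 2-fluorophenyl member's reaction energy from the 1,3-dioxolan-2-yl member's gives the energy of a formal exchange: the 1,3-dioxolan-2-yl member's reaction forwards, the 2-fluorophenyl member's backwards.

From B3LYP-D3(BJ)/def2-SVP to ωB97M-V/def2-TZVP, +0.1 kcal/mol is the shift of the 2-fluorophenyl member's reaction energy and +1.1 kcal/mol that of the 1,3-dioxolan-2-yl member's; the difference was +1.9 kcal/mol and becomes +2.9 kcal/mol: a change of 1.0 kcal/mol.

In this class, where 156 pairs of 119 reactions are counted, one reaction energy shifts by 1.4 kcal/mol and a pair's difference by 1.1 kcal/mol (median sizes); in eight pairs out of ten the difference changes by 1.8 kcal/mol at most; a lower member can be named at B3LYP-D3(BJ)/def2-SVP in 99 pairs: at ωB97M-V/def2-TZVP the same member is lower in 85, the other in 1, and the call is too close in 13; this pair is one of the pairs counted for the class.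

For one more pair from the class, take the difference as it stands at B3LYP-D3(BJ)/def2-SVP and use that value at ωB97M-V/def2-TZVP: eight pairs out of ten stay within 1.8 kcal/mol; in 85 of the 99 ranked pairs the lower member stays the same; one reaction energy alone shifts by 1.4 kcal/mol in the median, more than the 1.1 kcal/mol of a difference but short of double; the accuracy of either level is not what these counts test.

Carried over unchanged, this pair's difference would be off by 1.0 kcal/mol, within the 1.8 kcal/mol allowed; the ranking is the same both times: the 2-fluorophenyl member lies lower at B3LYP-D3(BJ)/def2-SVP and at ωB97M-V/def2-TZVP.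

How often such an estimate holds was counted on some computed cases of the class; for further cases it may hold less often.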